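`CN(O)[C:9](=O)[C:6](=[O:5])[NH:7]C>>[O+:5]#[C-:6].CN(O)[C:9](=O)[NH:7]C` The drawn reactant is an open chain in which two carbonyl carbons are joined directly; one carries a methylamino group, the other an N-methyl-N-hydroxy amide nitrogen. Carbon monoxide leaves and a urea remains. In the drawing N7-C9 forms, while C9-C6 breaks and N7-C6 breaks. For the carbon monoxide and the urea, where the path ends, the product molecules lie side by side in one complex.

The Wiberg bond orders (IAO basis, at B3LYP-D3(BJ)/def2-SVP) of the bonds that change, each at the reactant end of the path, at the transition state and at the product end: N7-C9 0.01, 0.66, 1.17; C9-C6 0.91, 0.75, 0.01; N7-C6 1.27, 0.60, 0.01; C6-O5 1.65, 2.11, 2.52. N7 is the nitrogen of the methylamino group, C9 the carbonyl carbon bound to the hydroxylated nitrogen, and C6 the carbonyl carbon between them; among the bonds that form or break the one furthest along at the transition state is N7-C9, which forms, at 57% of its change in bond order; the one least far along is C9-C6, which breaks, at 17%. The synchronicity at the transition state is 0.70: it is counted only over the bonds that form or break (N7-C9, C9-C6 and N7-C6), not over those that only change their order, and 1 would mean that all of them have gone through the same share of their change in bond order. The transition state has a single imaginary frequency of 497i cm-1; of the stretching of the three forming and breaking bonds in that mode N7-C6 makes up the largest share, 57%.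

Atom by atom, the IAO charge, at B3LYP-D3(BJ)/def2-SVP, in e at the reactant end of the path, the transition state, the product end: O5 -0.49, -0.25, -0.17; C6 0.37, 0.34, 0.17; C9 0.32, 0.43, 0.47; N7 -0.30, -0.30, -0.34. O5 is the carbonyl oxygen on C6 and ends in the carbon monoxide; the largest shift toward positive charge among the labelled atoms on the way to the transition state is O5's: 0.24 e. O5 is no end of N7-C9 or of C9-C6; it is attached to C6, one end of C9-C6, and lies two bonds away from N7 and from C9 in the drawn reactant. About half of the shift in charge on the labelled atoms is done by the transition state. For the extrusion of C6 and O5 from the chain the calculation gives a barrier in electronic energy above the minimum at the reactant end of the path at ωB97M-V/def2-TZVP//B3LYP-D3(BJ)/def2-SVP in the gas phase that comes to 79.5 kcal/mol.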